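Student: What happens to this four-membered ring when it opens?

Tutor: Which bond has to give way, and how stretched is it at the top of the climb? Start from the drawing: `C[C:2]1(C)[O:8][CH:6]=[C:7]1c1ccccc1>>C[C:2](C)=[C:7](c1ccccc1)[CH:6]=[O:8]`. The left side holds a four-membered ring with one oxygen. In it, O8 is joined to C2 and C6, C6 to C7, and C7 to C2. C2 carries two methyl groups, C7 the phenyl group and C6 one hydrogen. On the right the ring is gone: O8-C2 breaks. As drawn, C6-C7 drops to a single bond, C7-C2 rises to a double bond and O8-C6 rises to a double bond.

The step drawn here, read from left to right, is a four-electron ring opening of a 2H-oxete.

How long is O8-C2 at the saddle point? The optimised reactant has an O8-C2 distance of 1.50 Å at the reactant end of the path, and the saddle point has an O8-C2 distance of 2.08 Å at the transition state. By bond order is meant the Wiberg bond order in the IAO basis, by charge the IAO charge, at B3LYP-D3(BJ)/def2-SVP. How far has the breaking bond come? O8-C2 stands at 58% of its change in bond order at the transition state, with an O8-C2 bond order of 0.41. And the neighbouring bonds? The same structure has an O8-C6 bond order of 1.42, a C7-C2 bond order of 1.15 and a C6-C7 bond order of 1.42. Where between reactant and product does this point lie? The transition state is central. Is there an intermediate on the way? The path runs in one stage.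

What happens to the charge at the two ends of the breaking bond? The calculation sets O8 with a charge of -0.37 e at the reactant end of the path beside O8 with a charge of -0.46 e at the transition state. At the other end it has C2 with a charge of 0.26 e at the reactant end of the path and C2 with a charge of 0.27 e at the transition state.

That leaves the energy. Energies are given in electronic energy at ωB97M-V/def2-TZVP//B3LYP-D3(BJ)/def2-SVP in the gas phase, unless something else is named, and a barrier is counted from the reactant at its lowest located minimum. How high is the climb? Opening the ring costs a 28.2 kcal/mol barrier in electronic energy above the reactant at its lowest located minimum at ωB97M-V/def2-TZVP//B3LYP-D3(BJ)/def2-SVP in the gas phase. And where does the step end? It closes with a reaction energy in electronic energy between the separate, relaxed molecules of the two sides at ωB97M-V/def2-TZVP//B3LYP-D3(BJ)/def2-SVP in the gas phase that comes to -16.7 kcal/mol.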